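Begin at the reactant end of the path, before any bond has started to change. What do you have on the board? Two molecules and one labelled equation: `COC(=O)[N-:3][N+:8](C)=[CH2:7].COC[C:1]#[C:4]C>>COC[C:1]1=[C:4](C)[CH2:7][N:8](C)[N:3]1C(=O)OC`. The step drawn here, read from left to right, is a 1,3-dipolar cycloaddition of an azomethine imine to an alkyne.

Take the azomethine imine, `COC(=O)[N-:3][N+:8](C)=[CH2:7]`, and walk along C7, N8 and N3. C7 is a methylene end with two hydrogens, joined to N8 by a drawn double bond. N8 carries the formal positive charge and a methyl group. N3 is bonded to N8, and it carries the formal negative charge and a methoxycarbonyl group, so the ester group sits directly on this nitrogen end.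

Now the partner, the alkyne `COC[C:1]#[C:4]C`. C1 and C4 are joined by the triple bond. What sits on them? C4 bears a methyl group. C1 bears a methoxymethyl group: a methylene next to C1, then the ether oxygen, then a methyl. Neither alkyne carbon carries a hydrogen.

Read across the arrow. The product is `COC[C:1]1=[C:4](C)[CH2:7][N:8](C)[N:3]1C(=O)OC`, and it holds a five-membered ring. Go round that ring: N3, N8, C7, C4, C1, and back to N3.

Which end meets which? Two bonds form. C7-C4 forms and joins the methylene end to the alkyne carbon with the methyl group. N3-C1 forms and joins the nitrogen with the ester group to the alkyne carbon with the methoxymethyl group.

And what breaks? No bond breaks in this step, but two bonds change their order. C7-N8 drops to a single bond. C4-C1, drawn as a triple bond in the alkyne, stands as a double bond in the ring.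

Look at what the ring carries in the end. N8 keeps its methyl group and N3 its methoxycarbonyl group, and both nitrogens are neutral as drawn. C7 is now a methylene between C4 and N8. C4 keeps its methyl group, C1 keeps its methoxymethyl group, and C1 is now bonded to N3.

How far a bond has come means the share that it has made of its change in Wiberg bond order between the path's two ends; energies are electronic, at B3LYP-D3(BJ)/def2-SVP, in the gas phase, counted from the complex of the two partners. The step has a barrier of 9.7 kcal/mol and a reaction energy of -57.4 kcal/mol. The saddle point in numbers: C7-C4 2.20 Å (bond order 0.31) and N3-C1 2.36 Å (bond order 0.22). The 57 steps of its class, computed alike, have a median of 24% for how far the two forming bonds have come at the saddle point, and eight of ten lie between 23% and 26%; here it is 26% on the mean: this step lies at the upper edge of that span, within a point of its end. Up to a reaction energy of -58.7 kcal/mol, their median, these steps make up the more downhill half, with saddle points at a median of 24%; the other half at 25%: within a point of each other: in this class the two halves do not part; this step is of the less downhill half. Three classes, computed alike and ordered by their median reaction energies, each with that median and, behind it, the median of how far the bonds have come at its saddle points: this step's own class, 57 steps: -58.7 kcal/mol, 24%; 36 steps of the kind a transfer of two hydrogens from an amine borane to an imine: -19.1 kcal/mol, 38%; 508 steps of the kind a [1,5]-sigmatropic hydrogen shift: -3.4 kcal/mol, 49%. On a next step of this step's class allow for 2 points to either side of the class's median: eight of ten or more of its steps lie within that.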